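At the reactant end of the path, no bond has started to change, and two intact molecules stand side by side in the reaction as drawn: `COC[S:7]C.C[C:3](=[O:1])[O:8][OH:5]>>COC[S@@:7](C)=[O:5].C[C:3]([OH:1])=[O:8]`. The step drawn here, read from left to right, is an oxidation of a sulfide or thiophene at sulfur by a peracid.

The sulfide, `COC[S:7]C`, is an open chain of five heavy atoms with S7 in it. S7 carries two carbon groups and no oxygen. One group is a methyl group. The other is a methoxymethyl group, in which a methylene carbon stands between S7 and an ether oxygen. That ether oxygen is therefore two bonds away from S7, and it carries a methyl group of its own. The peracid, `C[C:3](=[O:1])[O:8][OH:5]`, holds all the other reacting atoms in one unbranched run: O1, C3, O8, O5, H5. C3 bears a methyl group, is doubly bonded to O1 and singly bonded to O8. O8 is joined to O5, and O5 carries H5. Both molecules are neutral as drawn, and no atom in either bears a formal charge.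

From these structures the bookkeeping of the step can be read. Two bonds form and two break. S7-O5 forms, and O5-O8 breaks, so O5 leaves the peracid and ends on S7. O5-H5 breaks and H5-O1 forms, so H5 passes from O5 to O1. Within the acid part, C3-O1 drops to a single bond and O8-C3 rises to a double bond. The two oxygens on C3 thus exchange their roles: O1 begins as the carbonyl oxygen and ends as the hydroxyl oxygen, whereas O8 begins in the peroxide link and ends as the carbonyl oxygen. All of this is drawn as a single step.

At the product end stand two molecules again. One is the sulfoxide `COC[S@@:7](C)=[O:5]`, in which S7 keeps its methyl and methoxymethyl groups and now bears O5 as well, with a defined configuration at S7 as drawn. The other is acetic acid, `C[C:3]([OH:1])=[O:8]`, in which C3 keeps its methyl group. No bond inside the methyl or methoxymethyl groups changes anywhere along the path.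

Counted from the complex of the two partners, the energies are electronic, at B3LYP-D3(BJ)/def2-SVP in the gas phase; how far a bond has come is measured by the share made of its change in Wiberg bond order from end to end of the path. 15.9 kcal/mol is the barrier, -40.0 kcal/mol the reaction energy. At the saddle point S7-O5 measures 2.16 Å (bond order 0.44), H5-O1 measures 1.66 Å (bond order 0.14), O5-H5 measures 1.01 Å (bond order 0.72) and O5-O8 measures 1.83 Å (bond order 0.50). The 74 steps of its class, computed alike, have a median of 26% for how far the four forming and breaking bonds have come at the saddle point, and eight of ten lie between 22% and 32%; here it is 28% on the mean: this step lies inside that span. Of these steps the half with a reaction energy of -41.7 kcal/mol or under has its saddle points at a median of 24%, the other half at 28%: in this class the bonds have come less far at the saddle points of the more downhill steps; this step is of the less downhill half. Three classes, computed alike and ordered by their median reaction energies, each with that median and, behind it, the median of how far the bonds have come at its saddle points: this step's own class, 74 steps: -41.7 kcal/mol, 26%; 32 steps of the kind a 1,3-shift of boron from carbon to oxygen in an alpha-boryl ketone: -14.0 kcal/mol, 52%; 108 steps of the kind a retro-Diels-Alder loss of an alkene from a bicyclooctadiene to an arene: -5.2 kcal/mol, 51%. Eight of ten or more of the steps of this step's class keep within 6 points of its median; allow for as much on a next step of the class; less far the more downhill that next step is. A basis as small as def2-SVP describes oxidised sulfur poorly. On the same geometries the more reliable ωB97M-V/def2-TZVP gives this step a reaction energy of -50.9 kcal/mol. At ωB97M-V/def2-TZVP the median reaction energy for this step's class would be about -52 kcal/mol in place of -41.7 kcal/mol.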